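The bonds to watch in `CCO[C@H:7]1[CH2:2][CH:5]=[N:9]1>>CCO/[CH:7]=[N:9]/[CH:5]=[CH2:2]` are C2-C7, N9-C7, C2-C5 and C5-N9. The ring as drawn has four atoms and carries an ethoxy group. C2-C7 breaks. N9-C7 rises to a double bond, C2-C5 rises to a double bond, and C5-N9 drops to a single bond. The open chain on the right of the arrow keeps the ethoxy group on C7.

The step drawn here, read from left to right, is a four-electron ring opening of a 1-azetine.

As someone planning around this ring, I want a number for the climb. How high is it? Which figure do I quote, and how far does that figure move with the kind of energy, the method and the surrounding medium? Where does the step lead?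

Energies are given in electronic energy at ωB97M-V/def2-TZVP//B3LYP-D3(BJ)/def2-SVP in the gas phase, unless something else is named, and a barrier is counted from the reactant at its lowest located minimum. For this saddle point the calculation finds a barrier in electronic energy above the reactant at its lowest located minimum at ωB97M-V/def2-TZVP//B3LYP-D3(BJ)/def2-SVP in the gas phase that comes to 24.4 kcal/mol.

That is the bare figure. Zero-point energy comes in next, and the step now shows a barrier in electronic energy with zero-point energy above the reactant at its lowest located minimum at ωB97M-V/def2-TZVP//B3LYP-D3(BJ)/def2-SVP in the gas phase that comes to 23.2 kcal/mol.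

Enthalpy is the following entry. The enthalpy of activation is the difference in enthalpy between the saddle point and the reactant. For this step it is a barrier in enthalpy above the reactant at its lowest located minimum at ωB97M-V/def2-TZVP//B3LYP-D3(BJ)/def2-SVP in the gas phase that comes to 23.1 kcal/mol.

The free energy comes after that, and here the calculation arrives at a barrier in free energy (harmonic, 1 atm) above the reactant at its lowest located minimum at ωB97M-V/def2-TZVP//B3LYP-D3(BJ)/def2-SVP in the gas phase that comes to 23.6 kcal/mol. Changing the treatment of the low modes gives a barrier in free energy (low modes after Grimme, 1 atm) above the reactant at its lowest located minimum at ωB97M-V/def2-TZVP//B3LYP-D3(BJ)/def2-SVP in the gas phase that comes to 23.5 kcal/mol. Changing the standard state on the harmonic treatment gives a barrier in free energy (harmonic, 1 M) above the reactant at its lowest located minimum at ωB97M-V/def2-TZVP//B3LYP-D3(BJ)/def2-SVP in the gas phase that comes to 23.6 kcal/mol. With both changes in place, the step has a barrier in free energy (low modes after Grimme, 1 M) above the reactant at its lowest located minimum at ωB97M-V/def2-TZVP//B3LYP-D3(BJ)/def2-SVP in the gas phase that comes to 23.5 kcal/mol.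

Now I hold the geometries and swap the method. Keeping the structures of the saddle point and of the minima on both sides as B3LYP-D3(BJ)/def2-SVP gave them, the barrier in electronic energy above the reactant at its lowest located minimum in the gas phase is 20.8 kcal/mol at B3LYP-D3(BJ)/def2-SVP, 21.5 kcal/mol at B3LYP-D3(BJ)/6-31G(d), 24.1 kcal/mol at M06-2X/6-311+G(d,p), 24.7 kcal/mol at ωB97X-D/def2-SVP and 24.4 kcal/mol at ωB97M-V/def2-TZVP. Taken one at a time, in electronic energy in the gas phase, the change from B3LYP-D3(BJ)/def2-SVP to B3LYP-D3(BJ)/6-31G(d)//B3LYP-D3(BJ)/def2-SVP moves the barrier, counted from the reactant at its lowest located minimum, by 0.7 kcal/mol, which counts as about the same. Next, in electronic energy in the gas phase, the change from B3LYP-D3(BJ)/def2-SVP to M06-2X/6-311+G(d,p)//B3LYP-D3(BJ)/def2-SVP raises the barrier, counted from the reactant at its lowest located minimum, by 3.3 kcal/mol. Then, in electronic energy in the gas phase, the change from B3LYP-D3(BJ)/def2-SVP to ωB97X-D/def2-SVP//B3LYP-D3(BJ)/def2-SVP raises the barrier, counted from the reactant at its lowest located minimum, by 3.9 kcal/mol.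

The solvent comes last. For acetonitrile, going from the gas phase to a conductor-like polarizable continuum model of acetonitrile at B3LYP-D3(BJ)/def2-SVP, in electronic energy, moves the barrier, counted from the reactant at its lowest located minimum, by 0.8 kcal/mol, which counts as about the same. A second model of that solvent enters here: going from the gas phase to the SMD (solvation model based on density) continuum model of acetonitrile at B3LYP-D3(BJ)/def2-SVP, in electronic energy, raises the barrier, counted from the reactant at its lowest located minimum, by 1.5 kcal/mol. For toluene, going from the gas phase to a conductor-like polarizable continuum model of toluene at B3LYP-D3(BJ)/def2-SVP, in electronic energy, moves the barrier, counted from the reactant at its lowest located minimum, by 0.4 kcal/mol, which counts as about the same.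

That leaves the destination of the step. The step has a reaction energy of -16.0 kcal/mol in electronic energy between the minima at the two ends of the path at ωB97M-V/def2-TZVP//B3LYP-D3(BJ)/def2-SVP in the gas phase. The same path shows a reaction energy of -20.7 kcal/mol in electronic energy between the minima at the two ends of the path at B3LYP-D3(BJ)/def2-SVP in the gas phase.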